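A: Here is the step as drawn: `[C@@]1(CCC(=O)N)([C@@H]2[C@@H](O2)[C@H](O)C(NC(/[CH:1]=[CH:5]/C=C/C(C)C)=O)=C1)O.o1[cH:6][cH:2][cH:7][cH:8]1>>[C@H]12O[C@@H]2[C@@](CCC(=O)N)(O)C=C([C@H]1O)NC([C@H:1]1[C@@H:5]([C@@H:6]2[CH:2]=[CH:7][C@H:8]1O2)/C=C/C(C)C)=O`. The substrate holds a chain with two carbon-carbon double bonds. C1 bears the amide carbonyl, and C5 is double-bonded to C1 and bears the alkenyl group that ends in an isopropyl group. The amide nitrogen sits on a six-membered ring that carries an epoxide, two hydroxyl groups and a side chain ending in a primary amide.

B: And the furan?

A: It is a five-membered ring. Its oxygen is bonded to C6 and C8, C2 is joined to C6 and C7, and C7 is joined to C8.

B: What changes in the drawing?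

A: C5-C6 forms and C1-C8 forms. In the product, C5-C1 is a single bond, C2-C7 is a double bond, and the furan oxygen bridges C6 and C8. The alkene next to the isopropyl group is drawn unchanged. As drawn, the step is a Diels-Alder reaction.

B: What would someone reason from the structures?

A: The forecaster had the drawings, the changing bonds, the method and what was asked, but no number. The forecaster reasoned that furan would make a poor diene because it would give up the stabilisation of its ring. The forecaster judged the alkene a weak dienophile because the amide nitrogen would feed electron density into the carbonyl. It thought the alkenyl group on C5 would lose its conjugation with C1-C5 as well. The forecaster concluded that all these points would add to the barrier.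

B: And the forming bonds?

A: The forecaster reasoned that the amide would make C5 the electrophilic end. It expected C5-C6 to be the shorter forming bond and C1-C8 the longer. It thought the alkenyl group would hinder C5 and weaken that preference. It expected a moderate gap between the two lengths.

B: How high does the barrier lie, then?

A: Energies and structures were produced by OrbMol v2 (a neural network potential). The potential imitates ωB97M-V with def2-TZVPD. Energies and geometries both include a correction from a small network taught on like steps at the potential's target DFT level. The measure is gas-phase electronic energy, from the complex of the two partners. The calculation shows a barrier that comes to 30.9 kcal/mol. The blind guess of 24.0 kcal/mol for the barrier ended up 6.9 kcal/mol too low. Just one starting arrangement and conformer of the partners was followed.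

B: And the balance of the reaction?

A: The step comes with a reaction energy of 0.6 kcal/mol between the path's two minima.

B: What do the bonds look like at the transition state?

A: GFN2-xTB provided both the charges and the Wiberg bond orders. The forming bonds show a C5-C6 bond order of 0.41 in the transition state and a C1-C8 bond order of 0.35. The alkene of the substrate shows a C5-C1 bond order of 1.37. The furan ring shows a C6-C2 bond order of 1.27, a C2-C7 bond order of 1.57 and a C7-C8 bond order of 1.30.

B: Where does the charge stand between the partners?

A: The substrate has taken up electron density at the transition state, and the furan has given up electron density at the saddle point.

B: And the lengths of the two new bonds?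

A: The product side has C5-C6 of length 1.56 Å at the end of the path and a C1-C8 distance of 1.57 Å at the path's end.

B: And at the transition state?

A: There the calculation gives C5-C6 measuring 2.04 Å at the saddle. The guess of 2.12 Å for C5-C6 lay 0.08 Å too long. The other forming bond shows C1-C8 at 2.15 Å at the transition state. The forecast of 2.28 Å for C1-C8 proved 0.13 Å too long. The carbonyl group on the alkene lies away from the diene (exo), and the other approach is not told here.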